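Look with me at the reaction as drawn, before any number: `CS[C:3](=[S:2])[O:7][C:4](C)(CC1CC1)[CH3:1]>>CS[C:3]([SH:2])=[O:7].C[C:4](CC1CC1)=[CH2:1]`. What sits on the reacting atoms? C4 carries O7, C1, a second methyl group and a methylene arm. C1 is a plain methyl carbon with H1 on it, and O7 leads to C3, which is double-bonded to S2. You can read the changes straight off the two sides: H1-S2 forms, while H1-C1 and C4-O7 break. C1-C4 rises to a double bond, O7-C3 rises to a double bond, and C3-S2 drops to a single bond. The reacting atoms form a ring of six atoms at the transition state.

So what has been changed? Only the far end of the methylene arm. In the drawing you see a cyclopropyl ring there, and the partner in this pair, `CS[C:3](=[S:2])[O:7][C:4](C)([CH3:1])CC(F)(F)F`, has a trifluoromethyl group in that place. Either group stands one carbon away from C4, on the methylene.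

What would you make of that from the structures alone? Here is how a forecaster reasoned. The forecaster reasoned that C4 would take on positive charge as C4-O7 stretched. A group that stabilised that charge should lower the barrier, and a group that withdrew electrons should raise it. The cyclopropyl ring was thought to donate weakly through the methylene. The trifluoromethyl group should withdraw electrons from C4 across the same methylene. The forecaster concluded that the cyclopropyl member should have the lower barrier, and it guessed a size for the gap, damped by the methylene.

The level is ωB97M-V/def2-TZVP//B3LYP-D3(BJ)/def2-SVP in the gas phase, the energies are given in electronic energy and a barrier is counted from the reactant at its lowest located minimum, unless something else is named. As for the direction of the effect, the blind forecast that the cyclopropyl member would have the lower barrier holds: the barrier in electronic energy above the reactant at its lowest located minimum at ωB97M-V/def2-TZVP//B3LYP-D3(BJ)/def2-SVP in the gas phase for the cyclopropyl member, 32.8 kcal/mol, is lower than that for the trifluoromethyl member, 36.0 kcal/mol. How wide is the gap? In the calculation, the barrier in electronic energy above the reactant at its lowest located minimum at ωB97M-V/def2-TZVP//B3LYP-D3(BJ)/def2-SVP in the gas phase of the cyclopropyl member lies 3.2 kcal/mol below that of the trifluoromethyl member. The blind forecast of 2.0 kcal/mol for the gap by which the cyclopropyl member would lie below the other, both barriers taken in electronic energy above the reactant at its lowest located minimum at ωB97M-V/def2-TZVP//B3LYP-D3(BJ)/def2-SVP in the gas phase, came out 1.2 kcal/mol too small, which counts as a hit.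

Now open up the two transition states, and begin at C4, the reacting atom beside the methylene arm. The optimised cyclopropyl structure has lengths of 1.91 Å for H1-S2 and 1.20 Å for H1-C1 and 2.23 Å for C4-O7 at the transition state of the cyclopropyl member. Its trifluoromethyl counterpart has lengths of 1.84 Å for H1-S2 and 1.23 Å for H1-C1 and 2.22 Å for C4-O7 at the transition state of the trifluoromethyl member. The bond orders are of Wiberg's kind, in the IAO basis, at B3LYP-D3(BJ)/def2-SVP. Across the pair, the two members are about the same in the H1-C1 distance, the C4-O7 distance and the share of its change in bond order that C4-O7 has made, all at the transition state.

Where, then, do you find a difference? Follow the hydrogen to the sulfur. H1-S2 at the transition state of the trifluoromethyl member, 1.84 Å, is shorter than that bond at the transition state of the cyclopropyl member, 1.91 Å, and the share of its change in bond order that H1-S2 has made at the transition state of the cyclopropyl member, 25%, is smaller than that at the transition state of the trifluoromethyl member, 32%. Now turn to the bond that H1 leaves: the share of its change in bond order that H1-C1 has made at the transition state of the trifluoromethyl member, 37%, is larger than that at the transition state of the cyclopropyl member, 31%.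

How do the bonds compare inside each member? In the cyclopropyl case, at the transition state of the cyclopropyl member, H1-S2 is less advanced than C4-O7, and at the transition state of the cyclopropyl member, H1-C1 is less advanced than C4-O7. In the trifluoromethyl case, C4-O7 is further along than H1-S2 at the transition state of the trifluoromethyl member, and at the transition state of the trifluoromethyl member, C4-O7 is further along than H1-C1. As for the place of the saddle point on the path, the transition state is central in both members.

Where does the step end? In the calculation, the reaction energy in electronic energy between the separate, relaxed molecules of the two sides at ωB97M-V/def2-TZVP//B3LYP-D3(BJ)/def2-SVP in the gas phase for the cyclopropyl member, 12.8 kcal/mol, is higher than that for the trifluoromethyl member, 11.0 kcal/mol. The geometry's own level offers a second look at the barriers: the barrier in electronic energy above the reactant at its lowest located minimum at B3LYP-D3(BJ)/def2-SVP in the gas phase for the cyclopropyl member, 27.3 kcal/mol, is lower than that for the trifluoromethyl member, 30.3 kcal/mol.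

Does the H1-S2 distance at the transition state go along with the barrier here?

In this pair the lower barrier in electronic energy above the reactant at its lowest located minimum at ωB97M-V/def2-TZVP//B3LYP-D3(BJ)/def2-SVP in the gas phase goes with the longer H1-S2 distance at the transition state.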